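The reaction as drawn is `[C@H]1(C(NO)=O)N(S(=O)(c2ccccc2)=O)CC2([CH2:8]1)SCCS2.c1cc2C(=O)[N:2]([O:3])C(=O)c2cc1>>C(NO)([C@@H]1[CH:8]C2(CN1S(=O)(c1ccccc1)=O)SCCS2)=O.c12ccccc1C([N:2](C2=O)[OH:3])=O`. The substrate contains a five-membered ring of one nitrogen and four carbons. Its nitrogen bears a phenylsulfonyl group, and the adjacent ring carbon bears the hydroxamic acid group. A second five-membered ring, holding two sulfur atoms, shares one carbon with the first ring. C8 lies between that shared carbon and the carbon bearing the hydroxamic acid group, and H8 is one of its two hydrogens. The phthalimide oxyl is drawn as a radical at O3, which is bonded to N2, and N2 stands between two carbonyl groups. C8-H8 breaks and H8-O3 forms.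

The reaction is a hydrogen atom transfer to the phthalimide N-oxyl radical.

The forecaster was shown the drawings, the bonds that change, the method and the questions, and no number. The forecaster reasoned that the radical at C8 would be essentially a secondary alkyl radical. It thought that the carbon would have no conjugation and no lone-pair donor of its own. The forecaster argued that the new oxygen-hydrogen bond would be weaker than an unactivated secondary carbon-hydrogen bond, so the step should be uphill. The forecaster expected the sulfonyl-bearing nitrogen and the nearby carbonyl to make H8 less hydridic. That should give a mild polarity mismatch with the electrophilic oxyl and offset any small help from the sulfur atoms. Loss of zero-point energy in the stretching mode was thought to lower the barrier a little and stiffening of soft modes to raise it a little. The forecaster inferred a free energy barrier from these points. The forecaster expected an uphill step to have a somewhat product-like transition state, with H8 past the midpoint. It guessed a length for C8-H8 and a length for H8-O3 at that transition state.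

A neural network potential named OrbMol v2 gave the energies and geometries. The potential was trained to match ωB97M-V/def2-TZVPD. A small network taught on like steps at the potential's target DFT level adjusted the electronic energies and left the geometries unchanged. Counting starts at the complex of both partners, with gas-phase free energy (298 K and 1 atm, Grimme's treatment of low modes).

The transfer of H8 from C8 to O3 demands a barrier of 26.3 kcal/mol. The blind guess of 19.0 kcal/mol for the barrier lay 7.3 kcal/mol too low. Next comes a 19.4 kcal/mol reaction energy, between the minima at either end, with the products still together as one complex. One conformer and arrangement of the partners was followed, and a lower one may exist.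

The geometries come now, beginning with the bond that breaks, where the calculation finds C8-H8 measuring 1.09 Å at the start of the path. The transition state shows C8-H8 of length 1.36 Å. The forecast of 1.33 Å for C8-H8 was 0.03 Å too short. The nitrogen-oxygen bond of the oxyl appears in all three structures, with N2-O3 of length 1.25 Å in the path's first minimum, N2-O3 at 1.33 Å in the transition state and N2-O3 at 1.37 Å in the path's last minimum. The optimised product has an H8-O3 distance of 0.97 Å at the product end of the path. For the bond that forms, the transition state shows H8-O3 at 1.17 Å at the saddle point. The forecast of 1.20 Å for H8-O3 turned out 0.03 Å too long. Thermal terms were taken from the uncorrected potential.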